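`CO[C@@H:2]([CH:4]=[CH2:6])[O:5][C:8](N(C)C)=[CH2:1]`

Let me start with the bonds. C1-C6 forms. O5-C2 breaks. That is one new bond and one broken bond, and the other changes lie between them.

I write the reactant down: `CO[C@@H:2]([CH:4]=[CH2:6])[O:5][C:8](N(C)C)=[CH2:1]`. O5 links C2 and C8. C8 carries the dimethylamino group and a double bond to the methylene end C1. C2 carries the methoxy group and the vinyl group, C4 and C6. I trace the chain: C1, C8, O5, C2, C4, C6. Six atoms, with a double bond at each end.

Now the product: `CO/[CH:2]=[CH:4]/[CH2:6][CH2:1][C:8](N(C)C)=[O:5]`. C8-O5 rises to a double bond, so C8 becomes the carbonyl carbon of a dimethylamide group. C1-C8 drops to a single bond. C4-C6 drops to a single bond. C2-C4 rises to a double bond, and the methoxy group now stands on an alkene carbon. All six changes belong to the same step.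

What does the saddle point look like? The reacting atoms form a ring of six atoms there, and its shape is a boat. The saddle point and the minima on both sides were optimised at B3LYP-D3(BJ)/def2-SVP. Every other level is a single point on those geometries.

Now I need energies, and a convention to go with them: what follows is electronic energy at B3LYP-D3(BJ)/def2-SVP in the gas phase wherever nothing else is named, with each barrier counted from the reactant at its lowest located minimum. How high is the barrier at the geometry's own level? The optimised structures yield a barrier of 16.5 kcal/mol in electronic energy above the reactant at its lowest located minimum at B3LYP-D3(BJ)/def2-SVP in the gas phase. And across the step? I find a reaction energy in electronic energy between the separate, relaxed molecules of the two sides at B3LYP-D3(BJ)/def2-SVP in the gas phase that comes to -33.2 kcal/mol.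

How does the number differ at other levels? I take them by name, staying with the same family of levels at the start.

Without the dispersion term and with the other basis set, the single points give a barrier of 18.8 kcal/mol in electronic energy above the reactant at its lowest located minimum at B3LYP/6-31G(d)//B3LYP-D3(BJ)/def2-SVP in the gas phase. As for the shift, set against B3LYP-D3(BJ)/def2-SVP, B3LYP/6-31G(d)//B3LYP-D3(BJ)/def2-SVP raises the barrier, counted from the reactant at its lowest located minimum, by 2.3 kcal/mol, both in electronic energy in the gas phase. The step itself has a reaction energy in electronic energy between the separate, relaxed molecules of the two sides at B3LYP/6-31G(d)//B3LYP-D3(BJ)/def2-SVP in the gas phase that comes to -35.6 kcal/mol.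

With the dispersion term back in, I get a barrier of 16.0 kcal/mol in electronic energy above the reactant at its lowest located minimum at B3LYP-D3(BJ)/6-31G(d)//B3LYP-D3(BJ)/def2-SVP in the gas phase. Set against B3LYP-D3(BJ)/def2-SVP, B3LYP-D3(BJ)/6-31G(d)//B3LYP-D3(BJ)/def2-SVP moves the barrier, counted from the reactant at its lowest located minimum, by 0.4 kcal/mol, which counts as about the same, both in electronic energy in the gas phase.

Next the triple-zeta basis set. Here stands a barrier of 15.4 kcal/mol in electronic energy above the reactant at its lowest located minimum at B3LYP-D3(BJ)/def2-TZVP//B3LYP-D3(BJ)/def2-SVP in the gas phase. Beside it comes a reaction energy in electronic energy between the separate, relaxed molecules of the two sides at B3LYP-D3(BJ)/def2-TZVP//B3LYP-D3(BJ)/def2-SVP in the gas phase that comes to -32.8 kcal/mol.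

Now the other two names. For the first of them, set against B3LYP-D3(BJ)/def2-SVP, PBE0-D3(BJ)/def2-SVP//B3LYP-D3(BJ)/def2-SVP raises the barrier, counted from the reactant at its lowest located minimum, by 3.0 kcal/mol, both in electronic energy in the gas phase. Its energy across the step is a reaction energy in electronic energy between the separate, relaxed molecules of the two sides at PBE0-D3(BJ)/def2-SVP//B3LYP-D3(BJ)/def2-SVP in the gas phase that comes to -35.4 kcal/mol.

One level remains. What does it do to the barrier? Set against B3LYP-D3(BJ)/def2-SVP, M06-2X/def2-TZVP//B3LYP-D3(BJ)/def2-SVP raises the barrier, counted from the reactant at its lowest located minimum, by 7.9 kcal/mol, both in electronic energy in the gas phase. For the two sides of the step it gives a reaction energy in electronic energy between the separate, relaxed molecules of the two sides at M06-2X/def2-TZVP//B3LYP-D3(BJ)/def2-SVP in the gas phase that comes to -30.5 kcal/mol.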